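`[H]/N=[C:2](/C)[NH2:5].[H]/N=[CH:7]/[O:4]C`

Four atoms make the ring in which the bonds change at the saddle point: C2, N5, C7 and O4. The reaction as drawn is `[H]/N=[C:2](/C)[NH2:5].[H]/N=[CH:7]/[O:4]C>>[H]/N=[C:2](/C)[O:4]C.[H]/N=[CH:7]/[NH2:5]`. On the left, C2 carries a methyl group and the amino nitrogen N5, while C7 carries a hydrogen and the methoxy oxygen O4. On the right, the two carbons have traded groups. To a synthetic chemist this is a plain swap of amino for methoxy between two partners. C7-N5 forms and O4-C2 forms, while C7-O4 breaks and C2-N5 breaks.

The saddle point and the minima on both sides were optimised at B3LYP-D3(BJ)/def2-SVP, and the other levels are single points on those structures. How high is the barrier at each level? What does each level give for the energy between the two sides? How far does each barrier stand from the one at the geometry's own level?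

What follows is electronic energy at B3LYP-D3(BJ)/def2-SVP in the gas phase wherever nothing else is named, with each barrier counted from the separated molecules. The geometry's own level has a 54.3 kcal/mol barrier in electronic energy above the separated molecules at B3LYP-D3(BJ)/def2-SVP in the gas phase. Keeping the structures and the basis set, the next single point gives a 61.3 kcal/mol barrier in electronic energy above the separated molecules at B3LYP/def2-SVP//B3LYP-D3(BJ)/def2-SVP in the gas phase. Another basis set comes in with the following single point, which gives a 62.2 kcal/mol barrier in electronic energy above the separated molecules at M06-2X/def2-TZVP//B3LYP-D3(BJ)/def2-SVP in the gas phase. The last level, on that same basis set, gives a 60.2 kcal/mol barrier in electronic energy above the separated molecules at ωB97M-V/def2-TZVP//B3LYP-D3(BJ)/def2-SVP in the gas phase.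

Now for the two sides of the swap, taken as separate molecules. The geometry's own level has a 0.2 kcal/mol reaction energy in electronic energy between the separate, relaxed molecules of the two sides at B3LYP-D3(BJ)/def2-SVP in the gas phase. The single point on the same basis set gives a 0.2 kcal/mol reaction energy in electronic energy between the separate, relaxed molecules of the two sides at B3LYP/def2-SVP//B3LYP-D3(BJ)/def2-SVP in the gas phase. The next one gives a 0.4 kcal/mol reaction energy in electronic energy between the separate, relaxed molecules of the two sides at M06-2X/def2-TZVP//B3LYP-D3(BJ)/def2-SVP in the gas phase. The last one gives a 0.2 kcal/mol reaction energy in electronic energy between the separate, relaxed molecules of the two sides at ωB97M-V/def2-TZVP//B3LYP-D3(BJ)/def2-SVP in the gas phase.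

That leaves the distance between each barrier and the one at the geometry's own level, taken in the same order. On the same basis set, in electronic energy in the gas phase, the change from B3LYP-D3(BJ)/def2-SVP to B3LYP/def2-SVP//B3LYP-D3(BJ)/def2-SVP raises the barrier, counted from the separated molecules, by 7.1 kcal/mol. With the other basis set, in electronic energy in the gas phase, the change from B3LYP-D3(BJ)/def2-SVP to M06-2X/def2-TZVP//B3LYP-D3(BJ)/def2-SVP raises the barrier, counted from the separated molecules, by 7.9 kcal/mol. For the last level, in electronic energy in the gas phase, the change from B3LYP-D3(BJ)/def2-SVP to ωB97M-V/def2-TZVP//B3LYP-D3(BJ)/def2-SVP raises the barrier, counted from the separated molecules, by 5.9 kcal/mol.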